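On the atoms that react sit a methylene group, a methyl group, an amino group and one lone ring hydrogen, and a ring oxygen stands next to two of them: `C=[C:1]1O[CH:5]=[C:2](C)[N:7]1N>>C=[C:1]1O[CH:5]1/[C:2](C)=[N:7]/N`. What is called its class here: steps of two public data sets, computed anew, whose bonds form, break and change in order between the same elements and in the same pattern as this one's.

The reactant is a five-membered ring made of C1, the oxygen, C5, C2 and N7. C1 carries an exocyclic methylene group and is bonded to the ring oxygen and to N7. C5 carries one hydrogen, is bonded to the ring oxygen on its other side, and is joined by a double bond to C2. C2 carries a methyl group and is bonded to N7. N7 has three neighbours and no hydrogen: C1, C2 and the nitrogen of the amino group outside the ring. The ring oxygen keeps both of its bonds through the step, and the methylene, methyl and amino groups stay where they are drawn.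

Four bonds are involved. C1 and C5 stand on either side of the ring oxygen, and the new bond C1-C5 forms between them. N7-C1 breaks, which opens the five-membered ring at that nitrogen. C2-C5 drops to a single bond, and N7-C2 rises to a double bond.

The product is a methyleneoxirane with a hydrazone side chain. Its new three-membered ring consists of C1, C5 and the oxygen, and the side chain hangs from C5 through C2. C2 keeps its methyl group and now bears the double bond to N7, and N7 bears the amino group.

Barriers from the minimum at the reactant end of the path, in electronic energy, in the gas phase, on geometries optimised at B3LYP-D3(BJ)/def2-SVP. Between M06-2X/def2-TZVP and ωB97M-V/def2-TZVP this step's barrier moves by -0.9 kcal/mol: from 79.0 kcal/mol to 78.1 kcal/mol. Over 196 steps of the class, computed alike, that change has a median of -1.6 kcal/mol; its middle eight tenths run from -2.2 kcal/mol to 0.0 kcal/mol: this step lies inside that span. Add the class's median to a barrier at M06-2X/def2-TZVP: in eight of ten or more of these steps the sum lay within 1.6 kcal/mol of the barrier at ωB97M-V/def2-TZVP; on a next step of the class allow for as much. For this step too the sum came within the allowance: 77.4 kcal/mol, 0.7 kcal/mol from its barrier at ωB97M-V/def2-TZVP; taken as it is, the barrier at M06-2X/def2-TZVP misses that at ωB97M-V/def2-TZVP by 0.9 kcal/mol; this step is itself among the 196 steps counted.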